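`C/[N:5]=[N+:2](\C)[N-:9]C.C[CH:8]=[CH2:4]`

The bonds to be made are N5-C4 and N9-C8, in the reaction `C/[N:5]=[N+:2](\C)[N-:9]C.C[CH:8]=[CH2:4]>>C[N:5]1[N:2](C)[N:9](C)[C@@H:8](C)[CH2:4]1`. As drawn, from left to right, this step is a 1,3-dipolar cycloaddition of an azimine to an alkene. The azimine `C/[N:5]=[N+:2](\C)[N-:9]C` is an open chain of three nitrogen atoms, and each nitrogen carries one methyl group. N5 is joined to the central N2 by a double bond, N2 bears the formal positive charge, and the terminal N9, held to N2 by a single bond, bears the formal negative charge. The alkene is propene, `C[CH:8]=[CH2:4]`: C4 is its methylene end, and C8 carries the methyl group and one hydrogen. N5-N2 and C4-C8 each drop to a single bond. The product `C[C@H:8]1[CH2:4][N:5](C)[N:2](C)[N:9]1C` has a new saturated ring of five atoms, three nitrogens and two carbons, carries no formal charge, and has a stereocentre at C8. Both barriers count from the separated molecules, at B3LYP-D3(BJ)/def2-SVP in the gas phase, with geometries and harmonic frequencies of that level; in this class two molecules meet at the saddle point. At absolute zero the vibrations still hold energy, the zero-point energy; its change up to the saddle point corrects the electronic barrier. This step's barrier: 15.9 kcal/mol in electronic energy, 17.6 kcal/mol with zero-point energy; the correction is +1.7 kcal/mol. Counted over 198 of the class's steps, the correction has a median of +1.6 kcal/mol; the middle four fifths reach from +1.2 kcal/mol to +2.0 kcal/mol; the step told here lies inside that range. A margin of 0.4 kcal/mol around the electronic barrier plus 1.6 kcal/mol took in at least four in five of these steps: keep it for a further step. The rule's answer for this step is 17.5 kcal/mol, the calculated barrier 17.6 kcal/mol; they part by 0.1 kcal/mol: inside the margin.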